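In `C[C:2](=[O:9])[CH:7]=[C:4]=[O:5].C[C:8]#[CH:10]>>C[c:2]1[o:9][cH:10][c:8](C)[c:4](=[O:5])[cH:7]1` the bonds to be made are O9-C10 and C4-C8, and every drawn bond between the reacting atoms survives as a bond. The step drawn here, read from left to right, is a [4+2] cycloaddition of an alpha-oxoketene with an alkyne to a 4H-pyran-4-one.

What does each molecule bring to the step? The oxoketene `C[C:2](=[O:9])[CH:7]=[C:4]=[O:5]` has a ketone carbon, C2, that bears a methyl group and the oxygen O9. C2 is joined to C7, a carbon with one hydrogen, and C7 is doubly bonded to the ketene carbon C4, which carries O5. The alkyne `C[C:8]#[CH:10]` is propyne, with a triple bond between C8 and C10.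

What stands at the reacting atoms beyond these bonds? Two methyl groups are present, one on C2 and one on C8. C7 and C10 each bear one hydrogen.

Which ends meet? The chain O9, C2, C7, C4 supplies four atoms of the new ring, and C8 and C10 supply two. O9, the ketone oxygen, meets C10, the alkyne carbon with the hydrogen. C4, the ketene carbon, meets C8, the alkyne carbon with the methyl group.

What becomes of the bonds already there? C2-C7, a single bond in the oxoketene, rises to a double bond. O9-C2 drops to a single bond, and C7-C4 drops to a single bond as well. C10-C8, a triple bond in propyne, is drawn as a double bond in the ring.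

What is new in the product? `C[c:2]1[cH:7][c:4](=[O:5])[c:8](C)[cH:10][o:9]1` is a six-membered ring of O9 and five carbons, closed by the two new bonds. O9 now bears two ring carbons, and C4 bears C7 and C8 beside O5.

Barriers from the separated molecules, in electronic energy, in the gas phase, on geometries optimised at B3LYP-D3(BJ)/def2-SVP.

This step's barrier is 22.1 kcal/mol at B3LYP/def2-SVP and 16.5 kcal/mol at B3LYP-D3(BJ)/def2-SVP: it moves by -5.6 kcal/mol. Of its class 127 steps are computed alike: for them that move has a median of -6.0 kcal/mol, and eight of ten lie between -6.9 kcal/mol and -5.2 kcal/mol: this step lies inside that span. A next step of this class computed alike: its barrier at B3LYP/def2-SVP plus the class's median, give or take 0.9 kcal/mol, is what to expect at B3LYP-D3(BJ)/def2-SVP: it held in eight of ten or more of these steps. On this step itself 22.1 kcal/mol with the median added gives 16.1 kcal/mol, 0.4 kcal/mol from the 16.5 kcal/mol at B3LYP-D3(BJ)/def2-SVP: within that allowance; taken as it is, the barrier at B3LYP/def2-SVP misses that at B3LYP-D3(BJ)/def2-SVP by 5.6 kcal/mol; this step is itself among the 127 steps counted. This step's barrier is better taken from ωB97M-V/def2-TZVP, which on the same geometries gives 25.0 kcal/mol.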